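In `C/[C:3](=[N:1]\C1CC1)[N-:8][N+:2]#[C:6]c1ccccc1F>>C[c:3]1[n:1](C2CC2)[c:6](-c2ccccc2F)[n:2][n:8]1`, a methyl group sits on C3, a cyclopropyl group on N1 and a fluorophenyl group on C6. The step drawn here, read from left to right, is a ring closure of an N-imidoyl nitrile imine to a 4H-1,2,4-triazole. The reactant is an open chain of five heavy atoms, running N1, C3, N8, N2, C6. N1 is an imine nitrogen, doubly bonded to C3 and carrying the cyclopropyl group. C3 is joined by a single bond to N8, which bears the formal negative charge and is singly bonded to N2. N2 bears the formal positive charge and is triply bonded to C6. On the aryl ring attached to C6, the fluorine stands ortho to the point of attachment. N1 and C6 are the two ends of the chain, and they share no bond in the reactant. The one bond drawn as new is C6-N1, which joins these ends. The product, `C[c:3]1[n:8][n:2][c:6](-c2ccccc2F)[n:1]1C1CC1`, is a neutral five-membered ring of three nitrogens and two carbons, in which N1 bears the cyclopropyl group and is bonded to both ring carbons. In a Kekulé drawing of that ring, C3-N1 drops to a single bond, N8-C3 rises to a double bond, and C6-N2, a triple bond in the reactant, is a double bond. Both barriers count from the reactant at its lowest located minimum, at B3LYP-D3(BJ)/def2-SVP in the gas phase, with geometries and harmonic frequencies of that level; in this class one molecule passes through the saddle point. A barrier with zero-point energy is the electronic barrier plus the change in the energy that vibrations retain at absolute zero. The correction of -0.4 kcal/mol carries this step's electronic barrier, 5.5 kcal/mol, to the barrier with zero-point energy, 5.1 kcal/mol. With 65 of the class's steps counted the median correction is -0.5 kcal/mol; four in five range from -0.6 kcal/mol to -0.4 kcal/mol; the step told here lies at the upper end of that range. Once 0.5 kcal/mol was taken off, the electronic barrier came within the margin, 0.1 kcal/mol, of the barrier with zero-point energy in at least four of five counted steps; estimate a further step likewise. The rule's answer for this step is 5.0 kcal/mol, the calculated barrier 5.1 kcal/mol; they part by 0.1 kcal/mol: inside the margin.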